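The bonds to make and break, read off `C[C:3]#[N+:4][CH2-:7].C[C:9]#[C:6]C1CCCC1>>C[C:3]1=[N:4][CH2:7][C:9](C)=[C:6]1C1CCCC1`, come to two new ones, C3-C6 and C7-C9, and none that is cut outright. As drawn, from left to right, this step is a 1,3-dipolar cycloaddition of a nitrile ylide to an alkyne.

The left side has two molecules. The first is the nitrile ylide, a chain of C3, N4 and C7 in which C3 is triple-bonded to N4 and N4 is singly bonded to C7. C3 carries a methyl group, N4 a formal positive charge, and C7 two hydrogens and a formal negative charge. The second molecule is the alkyne, with C9 triple-bonded to C6; C9 carries a methyl group and C6 a cyclopentyl group. On the right stands one neutral molecule, a five-membered ring with one nitrogen. Round that ring, C3 is double-bonded to N4, N4 is singly bonded to C7, C7 is a methylene carbon bonded to C9, C9 is double-bonded to C6, and C6 is bonded back to C3. What is gone is one link from each triple bond: C6-C9 is a double bond in the product, and the triple bond at N4 stands there as a double bond. Both formal charges are gone as well.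

Both levels are run on one set of geometries, from B3LYP-D3(BJ)/def2-SVP; the comparison is of electronic energies in the gas phase; each reaction energy is taken between the separate, relaxed molecules of the two sides. This step's reaction energy is -88.2 kcal/mol at M06-2X/def2-TZVP and -93.7 kcal/mol at ωB97M-V/def2-TZVP, a shift of -5.5 kcal/mol. Within the class, over 296 counted steps, the same change of level shifts the reaction energy by -4.8 kcal/mol in the median, by -5.7 kcal/mol to -4.2 kcal/mol in eight of ten; this step is among those counted and lies inside that span. Given a further step of the class, the reaction energy at ωB97M-V/def2-TZVP is estimated as the one at M06-2X/def2-TZVP less 4.8 kcal/mol; the margin is 0.9 kcal/mol, as far as that span reaches from the median; it is the shift's spread that the margin measures: how near either level comes to the true value is another matter. For this step the rule yields -88.2 kcal/mol less 4.8 kcal/mol, that is -93.0 kcal/mol; at ωB97M-V/def2-TZVP the calculation gives -93.7 kcal/mol; 0.7 kcal/mol apart, inside the margin.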